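`Clc1ccc([CH:9]=[N+:8]=[N-:2])cc1.FC(F)(F)[C:7]#[C:6]C(F)(F)F`

When the group on C9 of a diazo compound is exchanged and the alkyne stays as it is, what changes along with the barrier to ring closure?

The reaction of the 4-chlorophenyl member serves as the drawn case: `Clc1ccc([CH:9]=[N+:8]=[N-:2])cc1.FC(F)(F)[C:7]#[C:6]C(F)(F)F>>FC(F)(F)[C:7]1=[C:6](C(F)(F)F)[N:2]=[N:8][C@@H:9]1c1ccc(Cl)cc1`. In the diazo compound, C9 carries one hydrogen and is double-bonded to N8, which bears a formal positive charge, and N8 is double-bonded to N2, which bears a formal negative charge. The other molecule, `FC(F)(F)[C:7]#[C:6]C(F)(F)F`, is an alkyne with a trifluoromethyl group on each of C7 and C6; its two ends are alike as drawn, and the labels tell them apart by the atom each one meets. C9-C7 forms and N2-C6 forms, closing a ring of five atoms: C9, N8, N2, C6 and C7. In the product, `FC(F)(F)[C:6]1=[C:7](C(F)(F)F)[C@@H:9](c2ccc(Cl)cc2)[N:8]=[N:2]1`, C9-N8 drops to a single bond, the triple bond C7-C6 stands as a double bond, and the formal charges on N8 and N2 are gone. C9 now has four single bonds: to hydrogen, to N8, to C7 and to its group. All five members share these changes, and in each of them the reacting atoms form a ring of five atoms at the transition state.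

What differs sits on C9 itself, a reacting atom. The 4-chlorophenyl member bears a phenyl ring with chlorine on the ring carbon opposite the one bonded to C9. The ethyl member, `CC[CH:9]=[N+:8]=[N-:2]`, bears a chain of two carbons, and the acetyl member, `CC(=O)[CH:9]=[N+:8]=[N-:2]`, bears a carbonyl carbon that carries an oxygen and a methyl group. The methyl member, `C[CH:9]=[N+:8]=[N-:2]`, bears one carbon, and the phenyl member, `[N-:2]=[N+:8]=[CH:9]c1ccccc1`, bears the ring of `[N-:2]=[N+:8]=[CH:9]c1ccc(Cl)cc1` with hydrogen in place of the chlorine. Read by the atom bonded to C9, the five fall into three groups: a saturated carbon in the ethyl and methyl members, a ring carbon in the phenyl and 4-chlorophenyl members, and a carbonyl carbon in the acetyl member. The chlorine stands outside the reacting ring, five bonds from C9.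

Three questions stand open. Do the members of one group sit side by side in barrier? Does the chlorine separate its two ring-bearing members? And which quantity, taken one at a time, changes from member to member along with the climb? This discussion sets such quantities beside the barriers and assigns them no cause.

How high is the climb for each member? The setting, unless another is named: electronic energy, ωB97M-V/def2-TZVP//B3LYP-D3(BJ)/def2-SVP, the gas phase, with a barrier measured from the separated molecules. Computed, the climb to the transition state runs, in rising order of the barrier in electronic energy above the separated molecules at ωB97M-V/def2-TZVP//B3LYP-D3(BJ)/def2-SVP in the gas phase: the ethyl member, 1.6 kcal/mol; the methyl member, 2.8 kcal/mol; the phenyl member, 5.2 kcal/mol, and the 4-chlorophenyl member, 5.6 kcal/mol, about the same; the acetyl member, 10.7 kcal/mol. The five members span a range of 9.1 kcal/mol between the lowest and the highest value of the barrier in electronic energy above the separated molecules at ωB97M-V/def2-TZVP//B3LYP-D3(BJ)/def2-SVP in the gas phase in the series.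

What of the overall energy change, from the separate molecules to the closed ring? The overall change comes out, in rising order of the reaction energy in electronic energy between the separate, relaxed molecules of the two sides at ωB97M-V/def2-TZVP//B3LYP-D3(BJ)/def2-SVP in the gas phase: the ethyl member, -66.9 kcal/mol, and the methyl member, -66.1 kcal/mol, about the same; the phenyl member, -59.7 kcal/mol, and the 4-chlorophenyl member, -59.3 kcal/mol, about the same; the acetyl member, -54.0 kcal/mol. Does the reaction energy go along with the barrier here?

Among the five members, in every pair that differs in both, the lower barrier in electronic energy above the separated molecules at ωB97M-V/def2-TZVP//B3LYP-D3(BJ)/def2-SVP in the gas phase goes with the lower reaction energy between the separate, relaxed molecules of the two sides; in one further pair the barrier differs though the reaction energy does not.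

A distance comes next, N2-C6, which joins the terminal nitrogen to the alkyne carbon it meets. Among the optimised structures, in rising order of the length of N2-C6 at the transition state: the acetyl member, 2.28 Å; the 4-chlorophenyl member, 2.32 Å, and the phenyl member, 2.32 Å, about the same; the methyl member, 2.38 Å, and the ethyl member, 2.39 Å, about the same. Does the N2-C6 distance go along with the barrier here?

Among the five members, in every pair that differs in both, the lower barrier in electronic energy above the separated molecules at ωB97M-V/def2-TZVP//B3LYP-D3(BJ)/def2-SVP in the gas phase goes with the longer N2-C6 distance at the transition state; in one further pair the barrier differs though that distance does not.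

The next quantity needs a convention: bond orders are Wiberg bond orders in the IAO basis, at B3LYP-D3(BJ)/def2-SVP. How far have C9-C7 and N2-C6 come at the transition state, and does the answer differ between the three groups drawn above? The transition state is early in all five members. With a saturated carbon on C9, the two forming bonds have made 20% of their change in bond order on average at the transition state of the ethyl member, and the two forming bonds have made 21% of their change in bond order on average at the transition state of the methyl member. With a ring carbon on C9, the two forming bonds have made 23% of their change in bond order on average at the transition state of the phenyl member, and the two forming bonds have made 23% of their change in bond order on average at the transition state of the 4-chlorophenyl member. The carbonyl carbon on C9 remains: the two forming bonds have made 26% of their change in bond order on average at the transition state of the acetyl member. Bond by bond in that member, C9-C7 stands at 30% of its change in bond order, and N2-C6 stands at 22% of its change in bond order.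

How evenly do the two new bonds change? For the three members with a ring carbon or a carbonyl carbon on C9, the calculation assigns a synchronicity of 0.88 at the transition state of the 4-chlorophenyl member, a synchronicity of 0.88 at the transition state of the phenyl member and a synchronicity of 0.86 at the transition state of the acetyl member. The saturated carbons on C9 come with a synchronicity of 0.83 at the transition state of the ethyl member and a synchronicity of 0.83 at the transition state of the methyl member.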